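A: In `O=[S:1]1(=O)[CH2:2][C:9](Br)=[CH:6][C@@H:5]1c1ccccc1>>O=[S:1]=O.Br[C:9](=[CH2:2])/[CH:6]=[CH:5]/c1ccccc1`, two oxo groups sit on S1, a phenyl group and one hydrogen sit on C5, and a bromine sits on C9.

B: And the neighbours of S1?

A: S1 is bonded to C2 and C5 in the ring. C2 is a plain methylene next to C9, the carbon with the bromine, and C6 carries one hydrogen and stands between C9 and C5. The ring as drawn has five members, in the order S1, C2, C9, C6, C5, with a double bond between C9 and C6.

B: What does the right-hand side ask of that ring?

A: Sulfur leaves with its two oxygens as sulfur dioxide. C2-S1 breaks and C5-S1 breaks, two bonds in all.

B: Then C2 and C5 each stand one bond short. Where does that go?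

A: Into the carbon chain. C2-C9 rises to a double bond, C6-C5 rises to a double bond, and C9-C6 drops to a single bond. The double bond in the middle of the chain is gone, and the two new ones stand at its ends.

B: Does any carbon change partner in that chain?

A: None does. C2, C9, C6 and C5 are joined in the same sequence on both sides of the arrow, and the bonds among them differ in order alone.

B: And the substituents?

A: The bromine stays on C9 and the phenyl group stays on C5. C2 ends as a terminal methylene, and no hydrogen moves.

B: What becomes of the stereocentre?

A: C5 is a stereocentre in the ring as drawn, and that stereocentre is gone in the product, where the double bond at C6-C5 is drawn trans.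

B: So one ring gives two molecules, sulfur dioxide and the open bromodiene.

A: No structure was relaxed in a solvent: each number there rests on single points at the gas-phase geometries and is set against the gas phase; energies are electronic, at B3LYP-D3(BJ)/def2-SVP, the barrier counted from the minimum at the reactant end of the path; 0.5 kcal/mol or less counts as about the same.

B: The calculation finds a barrier of 15.7 kcal/mol in the gas phase.

A: In the conductor-like model acetonitrile leaves the barrier unchanged to the tenth of a kcal/mol and toluene leaves it unchanged to the tenth of a kcal/mol: both count as about the same as in the gas phase.

B: In SMD acetonitrile lowers the barrier by 0.2 kcal/mol and toluene lowers it by 0.3 kcal/mol: both count as about the same as in the gas phase.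

A: For each solvent the two continuum models, the conductor-like one and SMD, give barriers within 0.5 kcal/mol of each other.

B: Charges are IAO charges.

A: The labelled atoms are S1, C2, C9, C6 and C5, the five ring atoms as drawn: C2-S1 and C5-S1 break, C2-C9 and C6-C5 rise to double bonds, and C9-C6 drops to a single bond.

B: Signs aside, the labelled atoms bear 0.58 e less charge at the transition state than at the reactant end of the path. In every 100 steps computed alike whose labelled atoms bear over 0.10 e less charge, signs aside, at the transition state, acetonitrile in the conductor-like model lowers the barrier in 31, raises it in 34 and leaves it about the same in 35: this step belongs to the 35 with about the same barrier; in SMD acetonitrile leaves this step's barrier about the same. With the geometries unchanged, a better level, ωB97M-V/def2-TZVP, gives this step a gas-phase barrier of 29.4 kcal/mol.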